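Acetic acid, a methyl group and a hydroxyl group on a carbonyl carbon, meets an alkene that carries two amino groups on one carbon and ends in a methylene group. The labelled reaction is `C[C:1](O)=[O:9].N[C:7](N)=[CH2:3]>>C[C@@:1]1(O)[O:9][CH2:3][C:7]1(N)N`. The product as drawn is a four-membered ring of three carbons and one oxygen. Two bonds form, C1-C7 and O9-C3. Where the path begins, the two partners lie side by side in one complex.

In the order reactant end of the path, transition state, product end, the bonds that change have these Wiberg orders (IAO basis, at B3LYP-D3(BJ)/def2-SVP): C1-C7 0.00, 0.35, 0.89; O9-C3 0.00, 0.35, 0.97; C7-C3 1.75, 1.24, 0.95; C1-O9 1.72, 1.19, 0.88.

For the new carbon-carbon bond C1-C7 and the new carbon-oxygen bond O9-C3, the bonds that form or break have come about equally far at the transition state: between 36% and 40% of their change in bond order. Over the bonds that form or break (C1-C7 and O9-C3), and not over those that only change their order, the synchronicity at the transition state comes to 0.96; at 1 all of them would have gone through the same share of their change in bond order.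

Atom by atom, the IAO charge, at B3LYP-D3(BJ)/def2-SVP, in e at the reactant end of the path, the transition state, the product end: C7 0.22, 0.05, 0.18; C3 -0.45, -0.07, -0.06; O9 -0.49, -0.60, -0.44; C1 0.53, 0.54, 0.40.

C7 is the alkene carbon that bears the two amino groups, and O9 is the carbonyl oxygen of the acid; at the transition state C7 is more negative than at the reactant end of the path, by 0.17 e, and than at the product end, by 0.13 e; at the transition state O9 is more negative than at the reactant end of the path, by 0.11 e, and than at the product end, by 0.16 e. C3 is the methylene end of the alkene, bonded to C7 at the start and to O9 as well in the ring, and the largest shift toward positive charge among the labelled atoms on the way to the transition state is C3's: 0.38 e.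

The Wiberg orders of an atom's own changing bonds, summed at the reactant end of the path, then at the transition state, then at the product end: C7 (C1-C7 and C7-C3): 1.75, 1.59, 1.84, with its lowest value at the transition state; O9 (O9-C3 and C1-O9): 1.72, 1.54, 1.85, with its lowest value at the transition state; C3 (O9-C3 and C7-C3): 1.75, 1.59, 1.92, with its lowest value at the transition state. Lowest at the transition state, by 0.10 or more against both ends, in 95, neither lowest nor highest by that much in 5, highest in 0: that is how the sum of the orders of an atom's changing bonds stands in every 100 labelled atoms, in the steps computed for this set as this one was, that have two or more such bonds and are more negative at the transition state than at either end of the path; C7 is among the 95 with the lowest sum at the transition state; O9 is among the 95 with the lowest sum at the transition state.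

With C1, O9, C3 and C7 as a ring of four reacting atoms at the transition state, the calculation gives a 76.3 kcal/mol barrier in electronic energy above the separated molecules at ωB97M-V/def2-TZVP//B3LYP-D3(BJ)/def2-SVP in the gas phase.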